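In the dipole `[CH:6]#[N+:3][O-:9]`, the carbon C6 bears a single hydrogen and is joined through N3 to the terminal oxygen O9. The partner `C=CC(=O)[CH:5]=[CH2:2]` is a ketone with two vinyl arms. On the arm that reacts, C5 sits directly on the carbonyl carbon and C2 is the terminal methylene. Two orientations are open. In the substituted carbon at carbon path, C6-C5 forms and O9-C2 forms, giving `C=CC(=O)[C@@H:5]1[CH:6]=[N:3][O:9][CH2:2]1`, where the carbonyl group stands on the ring carbon bonded to C6. In the substituted carbon at oxygen path, C6-C2 forms and O9-C5 forms, giving `C=CC(=O)[C@@H:5]1[CH2:2][CH:6]=[N:3][O:9]1`, where the carbonyl group stands on the ring carbon bonded to O9. Each path closes a ring of five atoms, C5-C2 drops to a single bond, and C6-N3 drops to a double bond.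

The forecaster mistook C6 for the nucleophilic end of the dipole, with the largest coefficient in its highest occupied orbital, though in a nitrile oxide that end is the oxygen. It reasoned that C2 would be the electrophilic site of the alkene, with the largest coefficient in its lowest unoccupied orbital. Following its mistaken view of the dipole, the forecaster thought that pairing C6 with C2 would give the best orbital match and the most stabilizing new carbon-carbon bond. The forecaster judged that the small oxygen end would cost little next to the acyl-bearing carbon. The forecaster expected that the substituted carbon at oxygen path would have the lower barrier. The forecaster guessed a figure for the gap between the two barriers.

The level is ωB97M-V/def2-TZVP//B3LYP-D3(BJ)/def2-SVP in the gas phase and the energies are given in electronic energy, unless something else is named; a barrier is counted from the separated molecules. The blind forecast that the substituted carbon at oxygen path would have the lower barrier holds: the barrier in electronic energy above the separated molecules at ωB97M-V/def2-TZVP//B3LYP-D3(BJ)/def2-SVP in the gas phase on the substituted carbon at carbon path, 12.4 kcal/mol, is higher than that on the substituted carbon at oxygen path, 10.2 kcal/mol. For the margin between the paths, the blind forecast of 2.5 kcal/mol for the gap by which the substituted carbon at oxygen path would lie below the other, both barriers taken in electronic energy above the separated molecules at ωB97M-V/def2-TZVP//B3LYP-D3(BJ)/def2-SVP in the gas phase, came out 0.3 kcal/mol too large, which counts as a hit. The substituted carbon at oxygen path is favoured over the substituted carbon at carbon path, of the paths computed: the barrier in electronic energy above the separated molecules at ωB97M-V/def2-TZVP//B3LYP-D3(BJ)/def2-SVP in the gas phase of the substituted carbon at oxygen path lies 2.2 kcal/mol below that of the substituted carbon at carbon path.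

Next come the transition states. At both of them the reacting atoms form a ring of five atoms, and the ketone's carbonyl group is s-cis to the reacting double bond. By bond order is meant the Wiberg bond order in the IAO basis, by charge the IAO charge, at B3LYP-D3(BJ)/def2-SVP. How far have the new bonds come? C6-C5 has covered 29% of the way to its product bond order at the transition state of the substituted carbon at carbon path, and O9-C2 has covered 30% of the way to its product bond order. O9-C2 and C6-C5 are about equally far along at the transition state of the substituted carbon at carbon path. The other orientation has its own pair of figures: C6-C2 has covered 32% of the way to its product bond order at the transition state of the substituted carbon at oxygen path, and O9-C5 has covered 17% of the way to its product bond order. The transition state is early in both paths.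

The dipole ends come up next. The two paths are about the same in the charge on C6 and the charge on O9, all at the transition state. Attention then passes to the alkene carbons. The carbon meeting C6 carries -0.21 e on C5 at the transition state of the substituted carbon at carbon path, and the carbon meeting O9 carries -0.20 e on C2. With the roles of the alkene carbons exchanged, the carbon meeting C6 carries -0.25 e on C2 at the transition state of the substituted carbon at oxygen path, and the carbon meeting O9 carries -0.17 e on C5.

Beyond the transition states lie the two ring products, and the reaction energy in electronic energy between the separate, relaxed molecules of the two sides at ωB97M-V/def2-TZVP//B3LYP-D3(BJ)/def2-SVP in the gas phase on the substituted carbon at oxygen path, -49.0 kcal/mol, is lower than that on the substituted carbon at carbon path, -46.8 kcal/mol. For the geometry calculations themselves, the barrier in electronic energy above the separated molecules at B3LYP-D3(BJ)/def2-SVP in the gas phase on the substituted carbon at carbon path, 8.6 kcal/mol, is higher than that on the substituted carbon at oxygen path, 5.4 kcal/mol.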